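I look at the drawing: `C[B@H-:3](c1ccc(Br)cc1)[N+:4](C)=[CH2:5]>>C[B:3](c1ccc(Br)cc1)[N:4](C)[CH3:5]`. B3 carries four groups: a methyl group, a phenyl ring with bromine para to boron, the hydrogen H3 and N4. Boron bears the negative formal charge here. N4 bears the positive one. N4 holds a methyl group, a single bond to B3 and a double bond to the methylene end C5. On the right side, B3 holds three groups and both formal charges are gone. C5 is now a methyl group on N4. So H3-C5 forms, B3-H3 breaks and C5-N4 drops to a single bond. The step drawn here, read from left to right, is a hydride shift from boron to carbon in the Lewis adduct of a borane and an imine. The step starts from the Lewis adduct of the borane and the imine, and the B-N bond stays; the saddle point and the path are computed here for that adduct alone, in the gas phase.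

I take the saddle point and the minima on both sides as optimised at B3LYP-D3(BJ)/def2-SVP. Every other level is a single point on those structures. Two questions are open. How far does the barrier differ from level to level? And how far does the reaction energy differ? I fix the terms for the numbers now. Unless something else is named, an energy here is an electronic energy at B3LYP-D3(BJ)/def2-SVP in the gas phase and a barrier is counted from the reactant at its lowest located minimum.

I take the shifts in turn, starting from the geometry's own level. I change the basis set and leave out the dispersion term. From B3LYP-D3(BJ)/def2-SVP to B3LYP/6-31G(d)//B3LYP-D3(BJ)/def2-SVP the barrier, counted from the reactant at its lowest located minimum, moves by 0.4 kcal/mol: the two values count as about the same; both barriers are in electronic energy in the gas phase. Next I look at the dispersion term alone. At B3LYP-D3(BJ)/def2-SVP, in electronic energy, the D3(BJ) dispersion term moves the barrier, counted from the reactant at its lowest located minimum, by 0.4 kcal/mol: the two values count as about the same. Then I put that term back and keep the changed basis set. From B3LYP-D3(BJ)/def2-SVP to B3LYP-D3(BJ)/6-31G(d)//B3LYP-D3(BJ)/def2-SVP the barrier, counted from the reactant at its lowest located minimum, moves by 0.0 kcal/mol: the two values count as about the same; both barriers are in electronic energy in the gas phase. Two levels remain, each with another functional and another basis set. I go to the first of them. From B3LYP-D3(BJ)/def2-SVP to PBE0-D3(BJ)/def2-TZVP//B3LYP-D3(BJ)/def2-SVP the barrier, counted from the reactant at its lowest located minimum, falls by 2.1 kcal/mol; both barriers are in electronic energy in the gas phase. On to the remaining one: from B3LYP-D3(BJ)/def2-SVP to ωB97M-V/def2-TZVP//B3LYP-D3(BJ)/def2-SVP the barrier, counted from the reactant at its lowest located minimum, moves by 0.8 kcal/mol: the two values count as about the same; both barriers are in electronic energy in the gas phase.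

Now the barriers themselves, in the same order. One set of structures, the saddle point and the minima on both sides as optimised at B3LYP-D3(BJ)/def2-SVP, gives a barrier in electronic energy above the reactant at its lowest located minimum in the gas phase of 30.3 kcal/mol at B3LYP-D3(BJ)/def2-SVP, 30.7 kcal/mol at B3LYP/6-31G(d), 30.7 kcal/mol at B3LYP/def2-SVP, 30.3 kcal/mol at B3LYP-D3(BJ)/6-31G(d), 28.2 kcal/mol at PBE0-D3(BJ)/def2-TZVP and 29.5 kcal/mol at ωB97M-V/def2-TZVP.

The second question is still open. The former H3 is bonded to C5 in the product, and I compare that minimum with the reactant. The calculation puts the step at a reaction energy that comes to -32.0 kcal/mol between the reactant and the product, each at its lowest located minimum, in electronic energy at B3LYP-D3(BJ)/def2-SVP in the gas phase. Keeping the same order, I start with a reaction energy that comes to -32.2 kcal/mol between the reactant and the product, each at its lowest located minimum, in electronic energy at B3LYP/6-31G(d)//B3LYP-D3(BJ)/def2-SVP in the gas phase. Then I have a reaction energy that comes to -33.0 kcal/mol between the reactant and the product, each at its lowest located minimum, in electronic energy at B3LYP/def2-SVP//B3LYP-D3(BJ)/def2-SVP in the gas phase. Next in line is a reaction energy that comes to -31.2 kcal/mol between the reactant and the product, each at its lowest located minimum, in electronic energy at B3LYP-D3(BJ)/6-31G(d)//B3LYP-D3(BJ)/def2-SVP in the gas phase. I reach a reaction energy that comes to -32.1 kcal/mol between the reactant and the product, each at its lowest located minimum, in electronic energy at PBE0-D3(BJ)/def2-TZVP//B3LYP-D3(BJ)/def2-SVP in the gas phase. The series closes with a reaction energy that comes to -31.5 kcal/mol between the reactant and the product, each at its lowest located minimum, in electronic energy at ωB97M-V/def2-TZVP//B3LYP-D3(BJ)/def2-SVP in the gas phase.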